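Which bonds have to be made and broken to get across `C[C:9]1=[CH:4][C:3](=O)[C@@:8]1(C)c1ccncc1>>C/[C:9]([CH:4]=[C:3]=O)=[C:8](\C)c1ccncc1`? As drawn, from left to right, this step is an electrocyclic ring opening of a cyclobutenone to a vinylketene. As drawn, C3-C8 is the one bond that breaks, and no new bond joins two atoms that were apart. What does that bond belong to? On the left you have a four-membered ring of C3, C4, C9 and C8. C3 is the ketone carbon of the ring. C4 bears one hydrogen and is doubly bonded to C9, which carries a methyl group. C8 is a stereocentre: it bears a methyl group and a pyridine ring, joined through the carbon across from the ring nitrogen, and it has single bonds to C9 and C3. And what takes the place of the broken bond? C3-C4 rises to a double bond, C9-C8 rises to a double bond, and C4-C9 drops to a single bond. The ring is gone: C3 is now the central carbon of a ketene, and C8 is an alkene carbon, drawn with its methyl group cis to the one on C9. Barriers from the minimum at the reactant end of the path, in electronic energy, in the gas phase, on geometries optimised at B3LYP-D3(BJ)/def2-SVP. This step's barrier is 25.0 kcal/mol at B3LYP/def2-SVP and 24.6 kcal/mol at B3LYP-D3(BJ)/def2-SVP: it moves by -0.4 kcal/mol. In its class the 127 steps computed alike have a median move of -0.6 kcal/mol; eight of ten moves range from -1.0 kcal/mol to -0.2 kcal/mol: this step lies inside that span. For a next step computed alike expect the barrier at B3LYP-D3(BJ)/def2-SVP within 0.4 kcal/mol of its barrier at B3LYP/def2-SVP plus the class's median: in eight of ten cases or more a counted step stayed within the allowance. If nothing is added, this step's barrier at B3LYP/def2-SVP is 0.4 kcal/mol off the one at B3LYP-D3(BJ)/def2-SVP; the class's median added gives a sum of 24.4 kcal/mol, 0.2 kcal/mol away: within the allowance. This step belongs to the 127 steps counted.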